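Start with the drawing, `C[C:2]1=[CH:7][S:1][C@H:9]1c1cccnc1>>C/[C:2]([CH:7]=[S:1])=[CH:9]\c1cccnc1`, and see who sits where. The left side is a four-membered ring with one sulfur in it. C2 carries the methyl group, C7 carries one hydrogen, and C9, bonded to S1, carries one hydrogen and the pyridine ring. The methyl group and the pyridine ring therefore sit on neighbouring ring carbons, with the bond C2-C9 between them.

As drawn, from left to right, this step is a four-electron ring opening of a 2H-thiete.

What has to change? One bond breaks, and that is S1-C9. On the right you see an open chain: S1-C7 rises to a double bond, C2-C9 rises to a double bond, and C7-C2 drops to a single bond. That gives you four bonds to watch and three questions. How far has S1-C9 stretched at the saddle point? Which end of that bond takes up electrons? And how high is the climb?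

Take the breaking bond. The path starts from an S1-C9 distance of 1.90 Å at the reactant end of the path, and the optimised saddle point has an S1-C9 distance of 2.49 Å at the transition state. How far is that in terms of bonding? By bond order is meant the Wiberg bond order in the IAO basis, by charge the IAO charge, at B3LYP-D3(BJ)/def2-SVP. In the calculation, S1-C9 has made 51% of its change in bond order at the transition state, with a bond order of 0.53 for S1-C9. What about the other three bonds? The same structure has a bond order of 1.34 for S1-C7, a bond order of 1.22 for C2-C9 and a bond order of 1.58 for C7-C2.

Now the electrons. For the sulfur, the path opens with a charge of 0.09 e on S1 at the reactant end of the path and arrives at a charge of -0.08 e on S1 at the transition state. For the carbon at the other end, it opens with a charge of -0.15 e on C9 at the reactant end of the path and arrives at a charge of -0.05 e on C9 at the transition state.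

Where does all this place the saddle point on the way from ring to chain? The transition state is central, and the path has a single stage.

How high is the climb, then? What follows is free energy (low modes after Grimme, 1 atm) at PBE0-D3(BJ)/def2-TZVP on geometries from B3LYP-D3(BJ)/def2-SVP in the gas phase wherever nothing else is named, with each barrier counted from the reactant at its lowest located minimum. The calculation gives a barrier in free energy (low modes after Grimme, 1 atm) above the reactant at its lowest located minimum at PBE0-D3(BJ)/def2-TZVP//B3LYP-D3(BJ)/def2-SVP in the gas phase that comes to 22.7 kcal/mol. And where does the step end? The open chain comes out with a reaction energy of -4.0 kcal/mol in free energy (low modes after Grimme, 1 atm) between the separate, relaxed molecules of the two sides at PBE0-D3(BJ)/def2-TZVP//B3LYP-D3(BJ)/def2-SVP in the gas phase.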